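Look at the left-hand side of this scheme and find the two-carbon chain between the two nitrogens: `CC(=O)N[CH2:9][CH2:5][N+:7](C)(C)[O-:4]>>CC(=O)N[CH:9]=[CH2:5].C[N:7](C)[OH:4]`. C9 carries the amide nitrogen of the acetyl group, and it also carries H9 and one further hydrogen. C5, its neighbour, is a methylene group bonded to N7. N7 has four groups on it: C5, two methyl groups and O4. It is drawn with a formal positive charge, and O4 with a formal negative charge.

What links the oxygen to H9? Walk along the bonds from O4 and you pass N7, C5 and C9, three atoms, and then you reach H9. Now compare the two sides of the arrow. Where does H9 end up? It stands on O4 on the right, so the H9-O4 bond forms and H9-C9 breaks. What happens to N7? It has left the chain and keeps its two methyl groups and O4, so C5-N7 breaks. And the two chain carbons? C9-C5 rises to a double bond, and C5 becomes a methylene end.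

So you get two molecules from one. The first is `[CH2:5]=[CH:9]NC(C)=O`, with the double bond standing on the amide nitrogen. The second is the hydroxylamine `C[N:7](C)[OH:4]`, in which the former H9 sits on O4. Neither product carries a formal charge, so the charges drawn on N7 and O4 are gone. The acetyl group and the two methyl groups hold the same bonds on both sides of the arrow. All of these changes belong to one step, and one saddle point joins the reactant to the two products.

How high is that saddle point?

No structure was relaxed in a solvent: each number there rests on single points at the gas-phase geometries and is set against the gas phase; energies are electronic, at B3LYP-D3(BJ)/def2-SVP, the barrier counted from the minimum at the reactant end of the path; 0.5 kcal/mol or less counts as about the same. The calculation gives a barrier of 20.3 kcal/mol in the gas phase for this step. In the conductor-like model acetonitrile raises the barrier by 4.3 kcal/mol and toluene raises it by 2.3 kcal/mol. In SMD acetonitrile raises the barrier by 3.4 kcal/mol and toluene raises it by 1.3 kcal/mol. For toluene SMD leaves the barrier 1.0 kcal/mol below the conductor-like model's, the larger of the two gaps between the models. Charges are IAO charges. The named atoms are the reacting atoms as drawn, H9 on C9, its neighbour C5, N7 on C5 and O4 on N7; at them H9-C9 and C5-N7 break, H9-O4 forms and C9-C5 rises to a double bond. At the transition state the named atoms bear 0.17 e less charge, signs aside, than at the reactant end of the path. Take 100 steps computed alike whose named atoms bear over 0.10 e less charge, signs aside, at the transition state: acetonitrile in the conductor-like model lowers the barrier in 31 of them, leaves it about the same in 36 and raises it in 33; this step is among the 33 with the higher barrier; in SMD acetonitrile raises this step's barrier. This step's gas-phase barrier is better taken from ωB97M-V/def2-TZVP, which on the same geometries gives 27.3 kcal/mol.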